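On the board we have `n1sc(cc1C)[C@@H]([N:8]1CCCCC1)c1ccc(cc1)C(C)C.C=C[CH2:1][Br:5]>>c1cc(ccc1[C@H]([N+:8]1(CCCCC1)[CH2:1]C=C)c1cc(C)ns1)C(C)C.[Br-:5]`. The substrate holds a saturated six-membered ring with one nitrogen in it. N8 is that nitrogen, and its third substituent is a stereogenic carbon bearing a hydrogen, a benzene ring with an isopropyl group, and a methylated five-membered ring of sulfur, nitrogen and three carbons. In the allyl bromide, C1 carries two hydrogens, Br5 and a vinyl group. In the product as drawn, N8 bears four carbon substituents and a formal positive charge, and Br5 stands alone as bromide. N8-C1 forms and C1-Br5 breaks.

What happens here is an SN2 attack on an alkyl halide by a tertiary amine.

How high is the barrier of this step? And when we quote it, which kind of energy do we mean, and what do we take as zero? For what follows, gas-phase electronic energy is meant, counted from the separated molecules, if nothing else is said. The source of both geometries and energies is a neural network potential, OrbMol v2.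

Let us write down the plainest number for the saddle point, a barrier that comes to 20.8 kcal/mol above the separate molecules, in electronic energy. The path started from a single initial conformer.

Now we change the kind of energy. The treatment of low modes after Grimme gives each vibration an entropy between that of a harmonic oscillator and that of a free rotor, closer to the rotor the softer the vibration, while zero-point energy and enthalpy stay harmonic. With that treatment in place, the barrier from the separate molecules goes up by 16.1 kcal/mol as free energy (298 K and 1 atm, low modes treated after Grimme) takes the place of electronic energy. The saddle point now carries a barrier that comes to 36.9 kcal/mol above the isolated molecules, in free energy.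

We have one more thing to vary: two partners offer us a second zero for the same saddle point. How far apart do the two zeros lie? Counting from the two partners' complex instead of the isolated molecules adds 7.0 kcal/mol to the electronic barrier. Next to our first number we write a barrier that comes to 27.8 kcal/mol above the two partners' complex, in electronic energy. Beside it on the board goes a barrier that comes to 30.9 kcal/mol above the partners' complex, in free energy. The potential was trained to match ωB97M-V in def2-TZVPD.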